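In `C[c:3]1[n:5][n:7][n:8](-c2cccc(-c3ccccc3Cl)c2)[n:4]1>>C[C:3]#[N+:4][N-:8]c1cccc(-c2ccccc2Cl)c1.[N:5]#[N:7]` the bonds to be broken are C3-N5 and N8-N7, and no new bond has to be made. The reactant is a tetrazole, a five-membered ring of one carbon and four nitrogen atoms. Going round the ring from the carbon, the atoms are C3, N5, N7, N8 and N4, and N4 is joined back to C3. C3 bears the methyl group. N8 bears the aryl group, a phenyl ring whose meta position carries a second phenyl ring with a chlorine atom ortho to the link between the two rings. These groups stay as they are in this step, and no hydrogen moves. On one side of the ring, N5 and N7 are neighbours, and they come away as a two-atom fragment, dinitrogen. On the other side, C3, N4 and N8 stay joined in a chain of three atoms, and this chain is the second product, `C[C:3]#[N+:4][N-:8]c1cccc(-c2ccccc2Cl)c1`. In that nitrile imine, C3-N4 is drawn as a triple bond, with a formal positive charge on N4 and a formal negative charge on N8. N7-N5 is drawn as the triple bond of dinitrogen. The reactant as drawn carries no formal charges. C3 has three neighbours in the ring compound and two in the nitrile imine, while N5 and N7 each have two neighbours in the ring and one in dinitrogen. Read from right to left, the equation is the addition of dinitrogen across C3 and N8, the two ends of the chain. Read from left to right, it is a ring cleavage that gives two molecules from one. How high is the saddle point on the way from the ring to these two molecules?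

Energies are electronic, at B3LYP-D3(BJ)/def2-SVP; the barrier is counted from the minimum at the reactant end of the path; each number in a solvent rests on single points at the gas-phase geometries and is set against the gas phase; 0.5 kcal/mol or less counts as about the same. The calculation gives the ring cleavage a barrier of 39.0 kcal/mol in the gas phase. For acetonitrile, the conductor-like model raises the barrier by 1.0 kcal/mol; SMD raises it by 1.7 kcal/mol. For toluene, the conductor-like model raises the barrier by 0.6 kcal/mol; SMD raises it by 1.3 kcal/mol. In the conductor-like model the barrier comes out about the same in acetonitrile and in toluene: 0.4 kcal/mol apart. The charges are IAO charges. As drawn, the labelled atoms are the ring atoms of the tetrazole, C3, N4, N5, N7 and N8; C3-N5 and N8-N7 break at them, and C3-N4 and N7-N5 end as the triple bonds of the two products. The labelled atoms bear 0.49 e less charge, whatever its sign, at the transition state than at the reactant end of the path. Of every 100 steps computed alike whose labelled atoms bear over 0.10 e less charge, signs aside, at the transition state, acetonitrile in the conductor-like model lowers the barrier in 31, leaves it about the same in 35 and raises it in 34: this step is one of the 34 with the higher barrier; in SMD acetonitrile raises this step's barrier.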